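`CC[C:8]#[N+:2][CH2-:5].Cl[C:6]#[CH:1]>>CC[C:8]1=[N:2][CH2:5][C:6](Cl)=[CH:1]1` is the chloro member, and `CC[C:8]#[N+:2][CH2-:5].c1cncc([C:6]#[CH:1])c1>>CC[C:8]1=[N:2][CH2:5][C:6](c2cccnc2)=[CH:1]1` is the 3-pyridyl member.

The two reactions shown share their class: either one, taken from left to right as drawn, is a 1,3-dipolar cycloaddition of a nitrile ylide to an alkyne.

What stays the same is the nitrile ylide on the left-hand side of both reactions. In it, C8 carries an ethyl group and is triple-bonded to N2, and N2 is joined to the methylene end C5. As drawn, N2 has a formal plus charge and C5 a formal minus charge. Its partner on the left-hand side is a terminal alkyne, with C1 triple-bonded to C6 and a hydrogen on C1. On the right-hand side of each reaction stands one neutral molecule with a five-membered ring made of C8, N2, C5, C6 and C1. Two new carbon-carbon bonds close that ring: C8-C1 and C5-C6. No bond is gone outright. C1-C6, a triple bond on the left, is a double bond on the right, the carbon-nitrogen triple bond is a double bond there as well, and the formal charges are gone. The one group that is changed sits on C6: a chlorine atom in the chloro member, a 3-pyridyl group in the 3-pyridyl member. On the left-hand side it is attached to the alkyne carbon C6, and on the right-hand side to the ring carbon C6, so on each side it stands directly on an atom whose bonds change.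

Lower means further towards the negative; at 1.0 kcal/mol or less apart, two reaction energies are too close to call; neither the kind of energy nor the medium changes: each number is an electronic reaction energy in the gas phase; the four numbers rest on the structures optimised at B3LYP-D3(BJ)/def2-SVP; both reaction energies are defined alike: the difference between the separate, relaxed molecules of the two sides, with the left-hand side subtracted.

Taken at B3LYP-D3(BJ)/def2-SVP, the reaction energy is -101.1 kcal/mol in the chloro member's case and -94.6 kcal/mol in the 3-pyridyl member's; the difference comes to 6.5 kcal/mol, and the lower value belongs to the chloro member.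

The chloro member's reaction energy at B3LYP-D3(BJ)/def2-TZVP amounts to -96.0 kcal/mol, the 3-pyridyl member's to -88.8 kcal/mol; the chloro member's reaction energy is the lower of the two, by 7.2 kcal/mol.

The difference, the 3-pyridyl member's reaction energy less the chloro member's, is what a formal exchange would cost or give: the 3-pyridyl member's reaction forwards together with the chloro member's backwards.

Putting B3LYP-D3(BJ)/def2-TZVP in place of B3LYP-D3(BJ)/def2-SVP shifts the chloro member's reaction energy by +5.1 kcal/mol and the 3-pyridyl member's by +5.8 kcal/mol; that takes the difference from +6.5 kcal/mol to +7.2 kcal/mol: a change of 0.7 kcal/mol.

From 305 reactions of this class 330 pairs were formed and counted: a reaction energy shifts by 5.7 kcal/mol in the median, a difference by 0.3 kcal/mol (sizes only); eight in ten differences change by 0.6 kcal/mol at most; a lower member is named at B3LYP-D3(BJ)/def2-SVP in 193 pairs; at B3LYP-D3(BJ)/def2-TZVP that member stays lower in 174, gives way in none, and the call is too close in 19; the pairs counted for the class include this pair.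

Looking ahead to the next pair of this class, the difference at B3LYP-D3(BJ)/def2-TZVP can be put equal to the one at B3LYP-D3(BJ)/def2-SVP, a rule that is off by 0.6 kcal/mol or less eight times out of ten; of the 193 ranked pairs the ranking survives in 174; a difference changes by 0.3 kcal/mol in the median, a reaction energy on its own shifts by 5.7 kcal/mol: at least twice as much; the 0.6 kcal/mol reflects how the differences scatter, not how accurate either level is.

Held against that rule, this pair's difference changes by 0.7 kcal/mol, outside the rule's 0.6 kcal/mol; at B3LYP-D3(BJ)/def2-SVP as at B3LYP-D3(BJ)/def2-TZVP, the lower reaction energy belongs to the chloro member.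

How often such an estimate holds was counted on some computed cases of the class; for further cases it may hold less often.

With the geometries unchanged, a better level, ωB97M-V/def2-TZVP, gives reaction energies of -104.6 kcal/mol for the chloro member and -97.4 kcal/mol for the 3-pyridyl member.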